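`CC(=O)OCC1(C)CC[C:5](=[O+:3][O-:7])[CH2:6]C1`

H6-O7 has to be made and H6-C6 has to be broken in the reaction `CC(=O)OCC1(C)CC[C:5](=[O+:3][O-:7])[CH2:6]C1>>CC(=O)OC[C@@]1(C)CC[C:5]([O:3][OH:7])=[CH:6]C1`. The step drawn here, read from left to right, is a 1,4-shift of a hydrogen from the syn alkyl group of a carbonyl oxide to its end oxygen. The reactant is a six-membered carbocycle in which one ring carbon, C5, carries the carbonyl oxide function. C5 is doubly bonded to O3, which bears the formal positive charge, and O3 is singly bonded to the end oxygen O7, which bears the formal negative charge. Beside C5 stands C6, a ring methylene whose two hydrogens include the named H6. The other ring neighbour of C5 is also a methylene. The ring carbon opposite C5 is quaternary and bears a methyl group and a methylene linked to the oxygen of an acetate ester. In the same step, C6-C5 rises to a double bond and C5-O3 drops to a single bond. The product is a cyclohexene with a new hydroperoxide group on C5. C6 is now a vinylic carbon bearing one hydrogen, and O3 and O7 carry no formal charge. The class here is one where one molecule passes through the saddle point; the barriers stand above the reactant at its lowest located minimum, and B3LYP-D3(BJ)/def2-SVP supplied energies, geometries and harmonic frequencies, for an ideal gas at 298.15 K and 1 atm. From electronic to Gibbs free energy a barrier adds three changes: zero-point energy, thermal enthalpy, and entropy times minus the temperature. A barrier of 14.5 kcal/mol in free energy stands beside this step's electronic barrier of 17.9 kcal/mol: the correction is -3.4 kcal/mol. Taken alone the entropy term amounts to -0.4 kcal/mol; with one molecule, translation is kept and rotation nearly so, and what changes is vibration. The median of the corrections over 63 counted steps of this class is -2.4 kcal/mol; between -3.4 kcal/mol and -2.0 kcal/mol lie four of five; the step told here lies at the lower end of that range. The class's lesson for a further step: electronic barrier less 2.4 kcal/mol for the barrier in free energy; a margin of 1.0 kcal/mol covered at least four in five counted steps. 17.9 kcal/mol less 2.4 kcal/mol leaves 15.5 kcal/mol; computed: 14.5 kcal/mol; the gap, 1.0 kcal/mol, lies inside the margin.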